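What happens, bond by bond, in the step `C[C:1]#[N+:5][N-:3]c1ccc([N+](=O)[O-])cc1.FC(F)(F)[C:9]#[N:4]>>C[c:1]1[n:5][n:3](-c2ccc([N+](=O)[O-])cc2)[c:9](C(F)(F)F)[n:4]1`, and how high is its barrier?

C1-N4 and N3-C9 have to form; these are the two new bonds. No drawn bond breaks outright, and C1-N5 and N4-C9, both drawn triple in the reactants, end up as bonds of the ring. The step drawn here, read from left to right, is a 1,3-dipolar cycloaddition of a nitrile imine to a cyano group. Partner A is `C[C:1]#[N+:5][N-:3]c1ccc([N+](=O)[O-])cc1`, which bears C1, N3 and N5, and partner B is `[N:4]#[C:9]C(F)(F)F`, which bears N4 and C9. The product is a five-membered ring.

Now the groups on the reacting atoms. C1 carries a methyl group and is joined to N5, which has a positive formal charge. N5 is joined in turn to N3, which has a negative formal charge and carries a phenyl ring with a nitro group in the para position. On the other molecule, C9 carries the trifluoromethyl group and N4 is the terminal nitrogen of the cyano group. This leaves several questions open. How long are the new bonds at the transition state? Has one of them come further than the other? Which partner gives electrons? What does it cost to bend each partner into shape?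

The calculation locates a saddle point with a single imaginary frequency of 295i cm-1 and 2.20 Å for C1-N4 and 2.23 Å for N3-C9 at the transition state. For comparison, the optimised product has a C1-N4 distance of 1.37 Å at the product end of the path and an N3-C9 distance of 1.37 Å.

To say how far each bond has come, a measure is needed: by bond order is meant the Wiberg bond order in the IAO basis, by charge the IAO charge, at B3LYP-D3(BJ)/def2-SVP. The new bonds reach a C1-N4 bond order of 0.22 at the transition state and an N3-C9 bond order of 0.23. The bonds drawn triple in the reactants show a C1-N5 bond order of 2.19 and an N4-C9 bond order of 2.64. On average the two forming bonds stand at 17% of their change in bond order. At the transition state, N3-C9 and C1-N4 are about equally far along. The saddle point is early, and along the path the bonds change in one stage.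

Next comes the direction of electron flow. Partner A has given up 0.12 e of charge at the transition state, and partner B has taken up 0.12 e of charge at the transition state. The frontier orbitals bear on the same question: the gap from the HOMO of partner A to the LUMO of partner B at B3LYP-D3(BJ)/def2-SVP, 5.0 eV, is smaller than the gap from the HOMO of partner B to the LUMO of partner A at B3LYP-D3(BJ)/def2-SVP, 8.7 eV.

The cost of bending the partners needs energies, and for these a convention applies: energies are given in free energy (harmonic, 1 atm) at PBE0-D3(BJ)/def2-TZVP//B3LYP-D3(BJ)/def2-SVP in the gas phase and a barrier is counted from the separated molecules, unless something else is named. The electronic distortion energy of partner B at B3LYP-D3(BJ)/def2-SVP in the gas phase, 5.0 kcal/mol, is smaller than that of partner A, 11.9 kcal/mol. Set against this distortion is an electronic interaction energy of -19.1 kcal/mol between the two distorted partners at the transition state at B3LYP-D3(BJ)/def2-SVP in the gas phase.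

How high is the barrier? The calculation gives a barrier of 14.7 kcal/mol at PBE0-D3(BJ)/def2-TZVP//B3LYP-D3(BJ)/def2-SVP in the gas phase, in free energy (harmonic, 1 atm), above the separated molecules.

Where does the step end? Once the ring has closed, the step comes out with a reaction energy of -66.0 kcal/mol at PBE0-D3(BJ)/def2-TZVP//B3LYP-D3(BJ)/def2-SVP in the gas phase, in free energy (harmonic, 1 atm), between the separate, relaxed molecules of the two sides.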